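The ring in which the bonds change in `COC(=O)[C:6]([C:8](C)=[CH2:9])=[CH2:7].c1coc([CH:2]=[O:5])n1>>COC(=O)[C:6]1=[C:8](C)[CH2:9][O:5][C@H:2](c2ncco2)[CH2:7]1` holds six atoms at the saddle point: C7, C6, C8, C9, O5 and C2. The step drawn here, read from left to right, is a hetero-Diels-Alder reaction of a diene with a heterodienophile. On the left stand two molecules. One carries the ester group on C6 and the methyl group on C8, with methylene ends at C7 and C9. The other is an aldehyde whose carbon, C2, is attached to a five-membered ring holding oxygen and nitrogen. Two bonds form: C7-C2 and C9-O5. C2-O5, C7-C6 and C8-C9 each drop to a single bond, and C6-C8 rises to a double bond. The ring of the product carries that double bond, with the ester group and the methyl group on its two carbons, and C2 keeps the five-membered ring as a substituent.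

The saddle point of this step is endo. It and the minima on both sides were optimised at B3LYP-D3(BJ)/def2-SVP in gas phase, and each further level is a single-point energy on those structures. How high is the barrier at each level? How far does the number differ from level to level, and what does each level give for the reaction energy? Energies are given in electronic energy at B3LYP-D3(BJ)/def2-SVP in the gas phase and a barrier is counted from the separated molecules, unless something else is named.

Two of the other levels share a functional and differ in basis set, and they come first. Going from B3LYP-D3(BJ)/def2-SVP to M06-2X/6-31G(d)//B3LYP-D3(BJ)/def2-SVP, in electronic energy in the gas phase, raises the barrier, counted from the separated molecules, by 2.7 kcal/mol. With that functional kept and the basis set changed, going from B3LYP-D3(BJ)/def2-SVP to M06-2X/6-311+G(d,p)//B3LYP-D3(BJ)/def2-SVP, in electronic energy in the gas phase, raises the barrier, counted from the separated molecules, by 4.8 kcal/mol. The remaining level brings in another functional on that same basis set, and going from B3LYP-D3(BJ)/def2-SVP to ωB97X-D/6-311+G(d,p)//B3LYP-D3(BJ)/def2-SVP, in electronic energy in the gas phase, raises the barrier, counted from the separated molecules, by 6.5 kcal/mol.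

Now the barriers themselves, beginning with the level of the geometry. The calculation gives a 13.6 kcal/mol barrier above the separated molecules, in electronic energy at B3LYP-D3(BJ)/def2-SVP in the gas phase. The first single point yields a 16.3 kcal/mol barrier above the separated molecules, in electronic energy at M06-2X/6-31G(d)//B3LYP-D3(BJ)/def2-SVP in the gas phase. The second brings an 18.4 kcal/mol barrier above the separated molecules, in electronic energy at M06-2X/6-311+G(d,p)//B3LYP-D3(BJ)/def2-SVP in the gas phase. The third, with the other functional, has a 20.1 kcal/mol barrier above the separated molecules, in electronic energy at ωB97X-D/6-311+G(d,p)//B3LYP-D3(BJ)/def2-SVP in the gas phase.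

The reaction energies concern the minima alone: the separate molecules on the left and the product on the right. In the same order of levels, the step starts with a -32.2 kcal/mol reaction energy between the separate, relaxed molecules of the two sides, in electronic energy at B3LYP-D3(BJ)/def2-SVP in the gas phase. The first single point yields a -38.4 kcal/mol reaction energy between the separate, relaxed molecules of the two sides, in electronic energy at M06-2X/6-31G(d)//B3LYP-D3(BJ)/def2-SVP in the gas phase. The second brings a -34.3 kcal/mol reaction energy between the separate, relaxed molecules of the two sides, in electronic energy at M06-2X/6-311+G(d,p)//B3LYP-D3(BJ)/def2-SVP in the gas phase. The third has a -32.9 kcal/mol reaction energy between the separate, relaxed molecules of the two sides, in electronic energy at ωB97X-D/6-311+G(d,p)//B3LYP-D3(BJ)/def2-SVP in the gas phase.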